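`C/[CH:7]=[N+:8](/C)[O-:4].C[C:1]#[C:5]Br`

Start with the ring of five atoms in which the bonds change: C7, N8 and O4 come from one molecule, C1 and C5 from the other. Let us read the two partners as drawn. The nitrone is `C/[CH:7]=[N+:8](/C)[O-:4]`. C7 carries a methyl group and a hydrogen and is doubly bonded to N8. N8 carries a methyl group of its own and is bonded to O4. The formal positive charge stands on N8 and the formal negative charge on O4. The alkyne is `C[C:1]#[C:5]Br`, with a methyl group on C1 and a bromine atom on C5.

What has to happen? The three-atom unit has two ends, C7 and O4, and each end must find a carbon of the triple bond. The triple bond has two different ends of its own. That gives you the fork.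

On the bromo-bearing carbon at carbon path, C7-C5 forms and O4-C1 forms, and the ring closes as `C[C@H:7]1[N:8](C)[O:4][C:1](C)=[C:5]1Br`. On the bromo-bearing carbon at oxygen path, C7-C1 forms and O4-C5 forms, and the ring closes as `C[C@H:7]1[N:8](C)[O:4][C:5](Br)=[C:1]1C`. Two bonds form on each path. In both, C7-N8 drops to a single bond and C1-C5 drops to a double bond. The pairing of the atoms is what differs.

That leaves you three questions. How far have the new bonds come at each transition state? How high is each transition state? And where do the two transition states differ?

A word on terms, to begin with: by bond order is meant the Wiberg bond order in the IAO basis, by charge the IAO charge, at B3LYP-D3(BJ)/def2-SVP. Now take the pairing of bromo-bearing carbon with carbon. C7-C5 has covered 31% of the way to its product bond order at the transition state of the bromo-bearing carbon at carbon path, and O4-C1 has covered 25% of the way to its product bond order. Turn to the other pairing. C7-C1 has covered 30% of the way to its product bond order at the transition state of the bromo-bearing carbon at oxygen path, and O4-C5 has covered 28% of the way to its product bond order. Where does that place the two saddle points along their paths? The transition state is early in both paths.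

Next come the energies, and you need their convention: energies are given in electronic energy at ωB97M-V/def2-TZVP//B3LYP-D3(BJ)/def2-SVP in the gas phase, unless something else is named, and a barrier is counted from the separated molecules. Both paths set out from the same two molecules. How high, then, is each transition state? In the calculation, going from the bromo-bearing carbon at carbon path to the bromo-bearing carbon at oxygen path raises the barrier in electronic energy above the separated molecules at ωB97M-V/def2-TZVP//B3LYP-D3(BJ)/def2-SVP in the gas phase by 3.1 kcal/mol, from 13.1 kcal/mol to 16.2 kcal/mol. What does that make of the fork? The bromo-bearing carbon at carbon path is favoured over the bromo-bearing carbon at oxygen path, of the paths computed.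

Where do the two transition states differ? Begin at C7, the atom that takes a new bond to carbon on both paths. The charge on C7 at the transition state of the bromo-bearing carbon at carbon path, -0.01 e, and that at the transition state of the bromo-bearing carbon at oxygen path, -0.02 e, are about the same. Move round the ring to O4, the atom that takes a new bond to carbon at the other end. Here the optimised structures carry -0.45 e on O4 at the transition state of the bromo-bearing carbon at carbon path, set beside -0.43 e on O4 at the transition state of the bromo-bearing carbon at oxygen path. Now come the two carbons of the alkyne, where the pairing changes. The bromine-bearing C5 carries -0.26 e on C5 at the transition state of the bromo-bearing carbon at carbon path, and beside it stands -0.15 e on C5 at the transition state of the bromo-bearing carbon at oxygen path. The methyl-bearing C1 carries 0.01 e on C1 at the transition state of the bromo-bearing carbon at carbon path, and beside it stands -0.11 e on C1 at the transition state of the bromo-bearing carbon at oxygen path.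

What about the two products? They have the same ring atoms. In `C[C:1]1=[C:5](Br)[C@@H:7](C)[N:8](C)[O:4]1` the bromine sits on the ring carbon bonded to C7, and in `C[C:1]1=[C:5](Br)[O:4][N:8](C)[C@@H:7]1C` it sits on the ring carbon bonded to O4. How do their energies compare? The reaction energy in electronic energy between the separate, relaxed molecules of the two sides at ωB97M-V/def2-TZVP//B3LYP-D3(BJ)/def2-SVP in the gas phase on the bromo-bearing carbon at carbon path, -55.0 kcal/mol, is lower than that on the bromo-bearing carbon at oxygen path, -51.5 kcal/mol.

One thing remains for you to do. Set the gap between the barriers beside the same comparison from the method that gave the geometries: the barrier in electronic energy above the separated molecules at B3LYP-D3(BJ)/def2-SVP in the gas phase on the bromo-bearing carbon at oxygen path, 11.4 kcal/mol, is higher than that on the bromo-bearing carbon at carbon path, 8.0 kcal/mol.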